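I start with what is drawn. The dipole `C=C/[CH:8]=[N+:7](/C)[CH2-:3]` carries a vinyl group on C8 and a methyl group on N7. C3 is a plain methylene end. The first alkene, `FC(F)(F)[CH:4]=[CH2:6]`, carries a trifluoromethyl group on C4. Its C6 is a plain methylene end. The second alkene, `C[Se][CH:4]=[CH2:6]`, carries a methylseleno group on C4, and its C6 is a methylene end too. I write the first reaction out in full: `C=C/[CH:8]=[N+:7](/C)[CH2-:3].FC(F)(F)[CH:4]=[CH2:6]>>C=C[C@@H:8]1[N:7](C)[CH2:3][CH2:6][C@@H:4]1C(F)(F)F`. Two bonds form: C8-C4 and C3-C6. C4-C6 drops to a single bond, and C8-N7 drops to a single bond. The drawn product has a ring of five atoms. The vinyl group stays on C8 and the methyl group stays on N7 in both reactions. The one change sits directly on C4, an atom that takes on a new bond.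

What would one expect from these structures? The forecaster reasoned that the trifluoromethyl group would pull down the empty orbital of the alkene. It reasoned that the same group would stabilise charge building up at C4. The forecaster judged that the selenium lone pair would push electron density toward C6. It thought that this push would work against the charge flow from the dipole. The forecaster concluded that the trifluoromethyl member should have the lower barrier by a moderate margin.

Unless the sentence names something else, read every energy as electronic energy at ωB97M-V/def2-TZVP on geometries from B3LYP-D3(BJ)/def2-SVP in the gas phase and every barrier as measured from the separated molecules. The members are compared by their exo transition states, and the endo ones are left out. On the order of the two members, the blind forecast that the trifluoromethyl member would have the lower barrier holds: the barrier in electronic energy above the separated molecules at ωB97M-V/def2-TZVP//B3LYP-D3(BJ)/def2-SVP in the gas phase for the methylseleno member, 3.0 kcal/mol, is higher than that for the trifluoromethyl member, -2.0 kcal/mol. The blind forecast of 2.5 kcal/mol for the gap by which the trifluoromethyl member would lie below the other, both barriers taken in electronic energy above the separated molecules at ωB97M-V/def2-TZVP//B3LYP-D3(BJ)/def2-SVP in the gas phase, came out 2.5 kcal/mol too small. Going from the trifluoromethyl group to the methylseleno group on C4, the barrier in electronic energy above the separated molecules at ωB97M-V/def2-TZVP//B3LYP-D3(BJ)/def2-SVP in the gas phase of the methylseleno member lies 5.0 kcal/mol above that of the trifluoromethyl member.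

Now I turn to the two transition states. By bond order is meant the Wiberg bond order in the IAO basis, at B3LYP-D3(BJ)/def2-SVP. The varied group stands on C4. The bond I ask about now is C8-C4. The share of its change in bond order that C8-C4 has made at the transition state of the trifluoromethyl member, 14%, and that at the transition state of the methylseleno member, 17%, are about the same. Then I look at C3-C6, at the methylene end of the alkene. The share of its change in bond order that C3-C6 has made at the transition state of the trifluoromethyl member, 24%, is smaller than that at the transition state of the methylseleno member, 34%. Within the selenium member, at the transition state of the methylseleno member, C8-C4 is less advanced than C3-C6. Now I take the two new bonds as a pair. The mean share of their change in bond order that the two forming bonds have made at the transition state of the trifluoromethyl member, 19%, is smaller than that at the transition state of the methylseleno member, 26%. How evenly do they change? The synchronicity at the transition state of the methylseleno member, 0.68, is smaller than that at the transition state of the trifluoromethyl member, 0.74. Where on the path do these saddle points sit? The transition state is early in both members. And where does the step end? The reaction energy in electronic energy between the separate, relaxed molecules of the two sides at ωB97M-V/def2-TZVP//B3LYP-D3(BJ)/def2-SVP in the gas phase for the trifluoromethyl member, -70.5 kcal/mol, is lower than that for the methylseleno member, -66.1 kcal/mol. I close on the barriers from the method that made the geometries. The barrier in electronic energy above the separated molecules at B3LYP-D3(BJ)/def2-SVP in the gas phase for the methylseleno member, -1.5 kcal/mol, is higher than that for the trifluoromethyl member, -5.5 kcal/mol.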